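I start with what is drawn. The diene is `Cl[C:3]1=[CH:9][CH:2]=[CH:1]C1`, a five-membered ring. C3 carries the chlorine, C1 carries only hydrogen, and the ring methylene joins the two. The alkene partner is `COC(=O)[C:7](F)=[CH2:8]`. C7 carries both the fluorine and the ester group, and C8 is a plain methylene end. C3-C7 forms and C1-C8 forms. C9-C2 rises to a double bond. C3-C9, C2-C1 and C7-C8 each drop to a single bond. The product is the bicycle `COC(=O)[C@]1(F)C[C@@H]2C=C[C@@]1(Cl)C2`, with the chlorine at a bridgehead. The reacting atoms form a ring of six at the saddle point, endo, with the ester s-cis.

What would one expect for the height of it? The forecaster reasoned that the ring locks the diene into the shape it needs. It thought the ester group should make the alkene more reactive than a plain one. The fluorine was expected to take back a part of that help. For the reaction energy, the forecaster argued that trading two pi bonds for two sigma bonds should release a lot of energy. It expected the halogens and the new quaternary C7 to trim that release somewhat.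

Now I need a convention: the level is ωB97M-V/def2-TZVP//B3LYP-D3(BJ)/def2-SVP in the gas phase and the energies are given in electronic energy, unless something else is named; a barrier is counted from the separated molecules. With that fixed, the saddle point stands as a 14.5 kcal/mol barrier in electronic energy above the separated molecules at ωB97M-V/def2-TZVP//B3LYP-D3(BJ)/def2-SVP in the gas phase. On the height: the blind forecast of 15.0 kcal/mol for the barrier in electronic energy above the separated molecules at ωB97M-V/def2-TZVP//B3LYP-D3(BJ)/def2-SVP in the gas phase came out 0.5 kcal/mol too high, which counts as a hit. Across the whole step I find a reaction energy of -31.6 kcal/mol in electronic energy between the separate, relaxed molecules of the two sides at ωB97M-V/def2-TZVP//B3LYP-D3(BJ)/def2-SVP in the gas phase. The blind forecast of -38.0 kcal/mol for the reaction energy in electronic energy between the separate, relaxed molecules of the two sides at ωB97M-V/def2-TZVP//B3LYP-D3(BJ)/def2-SVP in the gas phase came out 6.4 kcal/mol too low.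

I change the kind of energy next. Zero-point energy comes in: going from electronic energy to electronic energy with zero-point energy at B3LYP-D3(BJ)/def2-SVP in the gas phase raises the barrier, counted from the separated molecules, by 1.5 kcal/mol. Then the thermal terms: going from electronic energy to enthalpy at B3LYP-D3(BJ)/def2-SVP in the gas phase moves the barrier, counted from the separated molecules, by 0.9 kcal/mol, which counts as about the same. The free energy of activation is the free energy of the saddle point minus that of the chosen starting point, with the entropy term included. Here that quantity is a 29.7 kcal/mol barrier in free energy (harmonic, 1 atm) above the separated molecules at ωB97M-V/def2-TZVP//B3LYP-D3(BJ)/def2-SVP in the gas phase. Treating the low modes differently leaves a 30.2 kcal/mol barrier in free energy (low modes after Grimme, 1 atm) above the separated molecules at ωB97M-V/def2-TZVP//B3LYP-D3(BJ)/def2-SVP in the gas phase. Moving the standard state leaves a 28.3 kcal/mol barrier in free energy (low modes after Grimme, 1 M) above the separated molecules at ωB97M-V/def2-TZVP//B3LYP-D3(BJ)/def2-SVP in the gas phase.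

Finally, from where do I count? The two partners can form a complex, and the same saddle point then reads as a 19.9 kcal/mol barrier in electronic energy above the complex of the two partners at ωB97M-V/def2-TZVP//B3LYP-D3(BJ)/def2-SVP in the gas phase.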